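The question is which bonds change in `C[C:7](C)=[C:2](O)/[C:4](N)=[CH:9]\N>>C[C:7]1(C)[C:2](O)=[C:4](N)[C@H:9]1N`, and how high the barrier of that step stands. Two methyl groups sit on C7, a hydroxyl group on C2, an amino group on C4, and a second amino group and one hydrogen on C9. The reactant `C[C:7](C)=[C:2](O)/[C:4](N)=[CH:9]\N` is an open-chain diene: its four reacting carbons run C7, C2, C4, C9, with double bonds between C7 and C2 and between C4 and C9, and a single bond between C2 and C4. The class of this step gathers steps that start from one molecule, drawn from a public data set and recomputed at one level, in each of which, as here, a carbon-carbon bond forms, a carbon-carbon single bond becomes a double bond and two carbon-carbon double bonds become single bonds. Membership goes by the changing bonds and by which of them share an atom, not by what else the molecule bears; the largest member has 10 non-hydrogen atoms. C7 and C9 are the two ends of the diene, and C7-C9 forms as a new single bond between them. C2-C7 drops to a single bond, C2-C4 rises to a double bond, and C4-C9 drops to a single bond. The product `C[C:7]1(C)[C:2](O)=[C:4](N)[C@H:9]1N` is a cyclobutene: its new ring has four carbons, and its one double bond, between the hydroxyl-bearing C2 and the amino-bearing C4, lies inside that ring. C7 is now a ring carbon with two methyl groups, and C9, with its amino group and hydrogen, is a stereocentre, drawn with a single configuration. In this class one molecule passes through the saddle point; its barriers here are measured from the minimum at the reactant end of the path, at B3LYP-D3(BJ)/def2-SVP, gas phase, on that level's own geometries and harmonic frequencies. At absolute zero the vibrations still hold energy, the zero-point energy; its change up to the saddle point corrects the electronic barrier. In electronic energy the barrier is 50.1 kcal/mol, with zero-point energy 48.2 kcal/mol: this step's correction comes to -1.9 kcal/mol. 344 steps counted for the class: a median correction of -1.3 kcal/mol, four in five between -1.8 kcal/mol and -0.8 kcal/mol; this step's correction lies under that range. A margin of 0.5 kcal/mol around the electronic barrier less 1.3 kcal/mol took in at least four in five of these steps: keep it for a further step. Here: 50.1 kcal/mol less 1.3 kcal/mol leaves 48.8 kcal/mol, against 48.2 kcal/mol computed: 0.6 kcal/mol apart, outside the margin.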